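The question: which bonds change in this step, between which labelled atoms, and what does its barrier say about a next step of the same class?

In `C[C:6](=[CH2:8])[C:3](F)=[CH2:9].COC(=O)[CH:7]=[O:1]>>COC(=O)[C@@H:7]1[CH2:8][C:6](C)=[C:3](F)[CH2:9][O:1]1`, a methyl group sits on C6 and a fluorine atom on C3, the two inner carbons of the four-carbon chain C8, C6, C3, C9, while C8 and C9 are bare methylene ends. The reacting carbon of the partner, C7, carries one hydrogen and an ester group, and it is doubly bonded to the oxygen O1. As drawn, from left to right, this step is a hetero-Diels-Alder reaction of a diene with a heterodienophile.

The diene `C=C(C)C(=C)F` is a butadiene with one methyl and one fluorine substituent, and the heterodienophile `COC(=O)[CH:7]=[O:1]` is the methyl ester of glyoxylic acid. Its reacting double bond is the aldehyde bond C7-O1, and the ester carbonyl group stands beside it, outside the list of bonds that change.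

The bond C8-C7 forms, joining the methylene end next to the methyl-bearing carbon to the ester-bearing carbon. The bond C9-O1 forms, joining the methylene end next to the fluorine-bearing carbon to the oxygen. C8-C6 drops to a single bond, C3-C9 drops to a single bond, and C7-O1 drops to a single bond, while C6-C3 rises to a double bond.

The product `COC(=O)[C@@H:7]1[CH2:8][C:6](C)=[C:3](F)[CH2:9][O:1]1` has a new six-membered ring of five carbons and one oxygen. Its ring double bond carries the methyl group on C6 and the fluorine atom on C3, and C7 now bears the ester group, one hydrogen and the ring oxygen as a stereocentre.

On geometries from B3LYP-D3(BJ)/def2-SVP throughout: electronic energies in the gas phase, with barriers from the separated molecules. This step's barrier reads 21.7 kcal/mol at B3LYP/def2-SVP and 12.8 kcal/mol at B3LYP-D3(BJ)/def2-SVP, a move by -8.9 kcal/mol. Eight of ten of the 638 steps of its class computed alike show a move between -8.9 kcal/mol and -6.0 kcal/mol, with a median of -7.2 kcal/mol: this step lies at the lower edge of that span. What to allow for on a next step of this class computed alike: 1.7 kcal/mol around the barrier at B3LYP/def2-SVP with the class's median added, as in eight of ten or more of these steps. On this step itself 21.7 kcal/mol with the median added gives 14.5 kcal/mol, 1.7 kcal/mol from the 12.8 kcal/mol at B3LYP-D3(BJ)/def2-SVP: within that allowance.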